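Two bonds have to form in `[BH3-:6][NH3+:3].CC(C)O[C@H](C)[CH:4]=[O:5]>>[BH2:6][NH2:3].CC(C)O[C@H](C)[CH2:4][OH:5]`, H3-O5 and H6-C4, and two have to break, H3-N3 and B6-H6. The step drawn here, read from left to right, is a transfer of two hydrogens from an amine borane to a carbonyl group. The amine borane `[BH3-:6][NH3+:3]` has boron B6 joined to nitrogen N3; H6 is one of three hydrogens on B6, and H3 is one of three hydrogens on N3. The carbonyl compound `CC(C)O[C@H](C)[CH:4]=[O:5]` has C4 double-bonded to O5, with one hydrogen on C4. The neighbouring carbon, a stereocentre, bears a methyl group and an isopropoxy group, and none of its bonds stands among those that change. H6 moves from B6 to C4, and H3 moves from N3 to O5. C4 goes from three bonded neighbours to four, O5 from one to two, and B6 and N3 each from four to three. C4-O5 drops to a single bond. B6 and N3 stay joined in `BN`, and C4 and O5 stay joined in the alcohol `CC(C)O[C@H](C)CO`.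

Charges are IAO charges and bond orders are Wiberg bond orders in the IAO basis. What follows is electronic energy at B3LYP-D3(BJ)/def2-SVP in the gas phase wherever nothing else is named, with each barrier counted from the complex of the two partners. H3 is the atom shared by H3-O5 and H3-N3, and H6 is the atom shared by H6-C4 and B6-H6. In the computed path, attention goes to these two hydrogens: at 2% of the stretch of the path in which the bonds change the electronic energy at B3LYP-D3(BJ)/def2-SVP in the gas phase is 5.2 kcal/mol above the complex of the two partners, with H3-O5 at 1.70 Å (bond order 0.09), H6-C4 at 2.01 Å (0.07), H3-N3 at 1.04 Å (0.80), B6-H6 at 1.23 Å (0.89).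

Where does the transition state lie? The transition state comes at 42% of the stretch of the path in which the bonds change. For H3 and H6 in that structure, at 42% of the stretch of the path in which the bonds change the electronic energy at B3LYP-D3(BJ)/def2-SVP in the gas phase is 9.7 kcal/mol above the complex of the two partners, with H3-O5 at 1.37 Å (bond order 0.29), H6-C4 at 1.42 Å (0.39), H3-N3 at 1.15 Å (0.61), B6-H6 at 1.35 Å (0.55). How high is the barrier? In the calculation the step has a barrier in electronic energy above the complex of the two partners at B3LYP-D3(BJ)/def2-SVP in the gas phase that comes to 9.7 kcal/mol. Beside it stands a barrier in electronic energy above the complex of the two partners at ωB97M-V/def2-TZVP//B3LYP-D3(BJ)/def2-SVP in the gas phase that comes to 13.4 kcal/mol.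

How far have the bonds come at the transition state? Judged by how far the bond changes have come at the transition state, 36% on average (under 40% early, over 60% late), the transition state is early; the per cent of the stretch says where it lies on the way, which is another measure. Which of B6-H6 and H3-N3 has come further at that point? At the transition state, H3-N3 is less advanced than B6-H6. And how do the two bonds to H6, B6-H6 and H6-C4, compare there? At the transition state, B6-H6 and H6-C4 are about equally far along.

Do H3-O5 and H3-N3 change together or one after the other? Along the path H3-O5 and H3-N3 change together. H3-O5 is half changed at 49% of the stretch of the path in which the bonds change, and H3-N3 is half changed at 49% of that stretch.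

The point at 42% of the stretch of the path in which the bonds change is not the path's end: its energy stands 26.1 kcal/mol above the minimum at the product end of the path. The calculation gives a reaction energy of -16.4 kcal/mol in electronic energy between the minima at the two ends of the path at B3LYP-D3(BJ)/def2-SVP in the gas phase.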